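How much does the barrier of a single step depend on the level of theory, say for this bridged ring with a selenium group?

Let us take the structures as drawn: `C[Se][C@H]1C[C@@H:6]2[CH:4]=[CH:9][C@H:5]1[N:7]=[N:8]2>>C[Se][C@H]1C[CH:6]=[CH:4][CH:9]=[CH:5]1.[N:8]#[N:7]`. On the left, a ring of six carbons holds C5, C9, C4, C6, a methylene carbon and a carbon that carries selenium, and that selenium bears a methyl group. The selenium-bearing carbon stands next to C5, and the methylene carbon stands next to C6. N7 sits on C5 and N8 sits on C6. N7 and N8 share a double bond, so these two nitrogens bridge the ring from C5 across to C6. C4 and C9 share a double bond on the other side of the ring.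

Now compare the right side. Two bonds break, C6-N8 and N7-C5, and the two nitrogens leave as one small molecule. The ring of six carbons stays. C6-C4 rises to a double bond, C5-C9 rises to a double bond, N7-N8 rises to a triple bond, and C9-C4 drops to a single bond.

The step drawn here, read from left to right, is a retro-Diels-Alder loss of dinitrogen from the bridged adduct of an azine and an alkene or allene.

The saddle point and the minima on both sides were optimised at B3LYP-D3(BJ)/def2-SVP in the gas phase, and every other level here is a single point on those structures. Two things are open. What does each other level do to the barrier? And what is the barrier at each of them?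

Unless something else is named, barriers are counted from the reactant at its lowest located minimum and given in electronic energy, in the gas phase, at B3LYP-D3(BJ)/def2-SVP.

Two of the other levels share one basis set. For the first of them, in electronic energy in the gas phase, the change from B3LYP-D3(BJ)/def2-SVP to B3LYP/6-31G(d)//B3LYP-D3(BJ)/def2-SVP lowers the barrier, counted from the reactant at its lowest located minimum, by 1.2 kcal/mol. For the second, in electronic energy in the gas phase, the change from B3LYP-D3(BJ)/def2-SVP to B3LYP-D3(BJ)/6-31G(d)//B3LYP-D3(BJ)/def2-SVP moves the barrier, counted from the reactant at its lowest located minimum, by 0.3 kcal/mol: the two values count as about the same.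

Three further levels share another basis set, and we can take them one functional after another. With the first, in electronic energy in the gas phase, the change from B3LYP-D3(BJ)/def2-SVP to B3LYP-D3(BJ)/def2-TZVP//B3LYP-D3(BJ)/def2-SVP lowers the barrier, counted from the reactant at its lowest located minimum, by 1.6 kcal/mol. With the next, in electronic energy in the gas phase, the change from B3LYP-D3(BJ)/def2-SVP to PBE0-D3(BJ)/def2-TZVP//B3LYP-D3(BJ)/def2-SVP raises the barrier, counted from the reactant at its lowest located minimum, by 2.3 kcal/mol. With the last of the three, in electronic energy in the gas phase, the change from B3LYP-D3(BJ)/def2-SVP to ωB97M-V/def2-TZVP//B3LYP-D3(BJ)/def2-SVP raises the barrier, counted from the reactant at its lowest located minimum, by 3.0 kcal/mol.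

What, then, are the barriers themselves, level by level? Keeping the structures of the saddle point and of the minima on both sides as B3LYP-D3(BJ)/def2-SVP gave them, the barrier in electronic energy above the reactant at its lowest located minimum in the gas phase is 7.8 kcal/mol at B3LYP-D3(BJ)/def2-SVP, 6.6 kcal/mol at B3LYP/6-31G(d), 7.5 kcal/mol at B3LYP-D3(BJ)/6-31G(d), 6.2 kcal/mol at B3LYP-D3(BJ)/def2-TZVP, 10.1 kcal/mol at PBE0-D3(BJ)/def2-TZVP and 10.8 kcal/mol at ωB97M-V/def2-TZVP.

One question remains: how do the two sides of the step compare, once the ring and the dinitrogen stand as separate molecules? The step comes with a -38.3 kcal/mol reaction energy between the separate, relaxed molecules of the two sides, in electronic energy at B3LYP-D3(BJ)/def2-SVP in the gas phase. The two levels that share one basis set give a -41.2 kcal/mol reaction energy between the separate, relaxed molecules of the two sides, in electronic energy at B3LYP/6-31G(d)//B3LYP-D3(BJ)/def2-SVP in the gas phase and a -36.5 kcal/mol reaction energy between the separate, relaxed molecules of the two sides, in electronic energy at B3LYP-D3(BJ)/6-31G(d)//B3LYP-D3(BJ)/def2-SVP in the gas phase. The first of the remaining three gives a -44.3 kcal/mol reaction energy between the separate, relaxed molecules of the two sides, in electronic energy at B3LYP-D3(BJ)/def2-TZVP//B3LYP-D3(BJ)/def2-SVP in the gas phase. The other two give a -34.0 kcal/mol reaction energy between the separate, relaxed molecules of the two sides, in electronic energy at PBE0-D3(BJ)/def2-TZVP//B3LYP-D3(BJ)/def2-SVP in the gas phase and a -40.5 kcal/mol reaction energy between the separate, relaxed molecules of the two sides, in electronic energy at ωB97M-V/def2-TZVP//B3LYP-D3(BJ)/def2-SVP in the gas phase.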